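The bonds to make in `C/[N+:9]([O-:4])=[CH:5]/c1cccc(C(F)(F)F)c1.CS[C:6]#[CH:8]>>CS[C:6]1=[CH:8][O:4][N:9](C)[C@@H:5]1c1cccc(C(F)(F)F)c1` are C5-C6 and O4-C8. Every atom of both starting molecules ends up in the product, and no atom leaves. C5-N9 drops to a single bond, and the triple bond C6-C8 ends as a double bond. On the left, N9 carries the plus charge and the methyl group, O4 carries the minus charge, and C5 carries a hydrogen and the aryl ring with its trifluoromethyl group. In the second molecule, the methylthio group stands on C6 and a hydrogen on C8. In the product both charges are gone. C5, C6, C8, O4 and N9 make up a five-membered ring, and the sulfur-bearing C6 is now bonded to the aryl-bearing C5.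

As drawn, from left to right, this step is a 1,3-dipolar cycloaddition of a nitrone to an alkyne.

Anyone planning to make this ring has a practical question about the step: how high is the barrier? A second question comes straight behind it: how much does that figure depend on the level of theory behind it? The saddle point, where the reacting atoms form a ring of five atoms, and the minima on both sides were optimised at B3LYP-D3(BJ)/def2-SVP. Every other level here is a single point on those structures. What does the level of the optimisation give for this saddle point? What do the single points give? And what happens to the reaction energy across the same levels?

The level is B3LYP-D3(BJ)/def2-SVP in the gas phase, the energies are given in electronic energy and a barrier is counted from the separated molecules, unless something else is named. The starting figure for the step is a barrier of 7.8 kcal/mol at B3LYP-D3(BJ)/def2-SVP in the gas phase, in electronic energy, above the separated molecules. Three single points stand beside it, and the first two share a basis set. The calculation arrives at a barrier of 16.8 kcal/mol at B3LYP/6-31G(d)//B3LYP-D3(BJ)/def2-SVP in the gas phase, in electronic energy, above the separated molecules. Next comes a barrier of 7.3 kcal/mol at B3LYP-D3(BJ)/6-31G(d)//B3LYP-D3(BJ)/def2-SVP in the gas phase, in electronic energy, above the separated molecules. The third single point returns to the basis set of the optimisation under another functional, and it yields a barrier of 10.8 kcal/mol at ωB97X-D/def2-SVP//B3LYP-D3(BJ)/def2-SVP in the gas phase, in electronic energy, above the separated molecules.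

Now the other end of the step, the product set against the two starting molecules. The starting figure here is a reaction energy of -46.9 kcal/mol at B3LYP-D3(BJ)/def2-SVP in the gas phase, in electronic energy, between the separate, relaxed molecules of the two sides. The first single point yields a reaction energy of -38.9 kcal/mol at B3LYP/6-31G(d)//B3LYP-D3(BJ)/def2-SVP in the gas phase, in electronic energy, between the separate, relaxed molecules of the two sides. The second comes out at a reaction energy of -49.0 kcal/mol at B3LYP-D3(BJ)/6-31G(d)//B3LYP-D3(BJ)/def2-SVP in the gas phase, in electronic energy, between the separate, relaxed molecules of the two sides. The third stands at a reaction energy of -53.1 kcal/mol at ωB97X-D/def2-SVP//B3LYP-D3(BJ)/def2-SVP in the gas phase, in electronic energy, between the separate, relaxed molecules of the two sides.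

Back to the barrier, with each single point set against the starting figure, in the same order as before. For the first of them, with B3LYP-D3(BJ)/def2-SVP as the reference, B3LYP/6-31G(d)//B3LYP-D3(BJ)/def2-SVP gives a barrier, counted from the separated molecules, that is 9.0 kcal/mol higher, in electronic energy in the gas phase. Turning to the second, with B3LYP-D3(BJ)/def2-SVP as the reference, B3LYP-D3(BJ)/6-31G(d)//B3LYP-D3(BJ)/def2-SVP moves the barrier, counted from the separated molecules, by no more than 0.5 kcal/mol, in electronic energy in the gas phase: the two values count as about the same. And for the third, with B3LYP-D3(BJ)/def2-SVP as the reference, ωB97X-D/def2-SVP//B3LYP-D3(BJ)/def2-SVP gives a barrier, counted from the separated molecules, that is 3.0 kcal/mol higher, in electronic energy in the gas phase. Outside that comparison, ωB97M-V/def2-TZVP, which benchmarks usually find more accurate, gives this step a barrier of 12.2 kcal/mol and a reaction energy of -48.3 kcal/mol on the same geometries.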